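`N/[CH:1]=[C:8](\N)[C:3](=O)[CH2:9]O`

A: The bonds change among four carbons: C1, C8, C3 and C9, and at the saddle point these reacting atoms form a ring of four. The starting molecule is `N/[CH:1]=[C:8](\N)[C:3](=O)[CH2:9]O`.
B: Read the connections to me as drawn.
A: C8 bears an amino group and is doubly bonded to C1, which bears the other amino group. C8 is also joined to the carbonyl carbon C3. C3 carries the hydroxymethyl carbon C9.
B: And the product?
A: `N[C@H:1]1[C:3](=O)[C@:8]1(N)[CH2:9]O`. C9-C3 breaks and C9-C8 forms, so the hydroxymethyl group moves from the carbonyl carbon to its neighbour. C3-C1 forms as well, and C8-C1 drops to a single bond. In the product C1, C3 and C8 make a three-membered ring that holds the carbonyl group.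
B: How high is the barrier for that, and how does the number depend on the level chosen?
A: The convention comes before any number: what follows is electronic energy at B3LYP-D3(BJ)/def2-SVP in the gas phase wherever nothing else is named, with each barrier counted from the minimum at the reactant end of the path. The saddle point and the minima on both sides were optimised at that level, and every other level is a single point on those structures.
B: Begin with the geometry's own level.
A: There the climb comes out as a 91.7 kcal/mol barrier in electronic energy above the minimum at the reactant end of the path at B3LYP-D3(BJ)/def2-SVP in the gas phase. The product end lies at a reaction energy in electronic energy between the minima at the two ends of the path at B3LYP-D3(BJ)/def2-SVP in the gas phase that comes to 36.9 kcal/mol.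
B: What remains when the dispersion term is left out?
A: The calculation then gives a 91.4 kcal/mol barrier in electronic energy above the minimum at the reactant end of the path at B3LYP/def2-SVP//B3LYP-D3(BJ)/def2-SVP in the gas phase. As for the term itself, at B3LYP-D3(BJ)/def2-SVP, in electronic energy, the D3(BJ) dispersion term moves the barrier, counted from the minimum at the reactant end of the path, by 0.4 kcal/mol, which counts as about the same.
B: Now the two levels with the other basis set. Which do you take next?
A: One of them yields a 90.0 kcal/mol barrier in electronic energy above the minimum at the reactant end of the path at M06-2X/def2-TZVP//B3LYP-D3(BJ)/def2-SVP in the gas phase. Set against B3LYP-D3(BJ)/def2-SVP, M06-2X/def2-TZVP//B3LYP-D3(BJ)/def2-SVP lowers the barrier, counted from the minimum at the reactant end of the path, by 1.8 kcal/mol, both in electronic energy in the gas phase. Its value for the product end is a reaction energy in electronic energy between the minima at the two ends of the path at M06-2X/def2-TZVP//B3LYP-D3(BJ)/def2-SVP in the gas phase that comes to 33.9 kcal/mol.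
B: And the remaining level?
A: For the step I find a 91.0 kcal/mol barrier in electronic energy above the minimum at the reactant end of the path at ωB97M-V/def2-TZVP//B3LYP-D3(BJ)/def2-SVP in the gas phase, along with a reaction energy in electronic energy between the minima at the two ends of the path at ωB97M-V/def2-TZVP//B3LYP-D3(BJ)/def2-SVP in the gas phase that comes to 33.1 kcal/mol.
B: What is its shift?
A: Set against B3LYP-D3(BJ)/def2-SVP, ωB97M-V/def2-TZVP//B3LYP-D3(BJ)/def2-SVP moves the barrier, counted from the minimum at the reactant end of the path, by 0.7 kcal/mol, which counts as about the same, both in electronic energy in the gas phase.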